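`[H]/[N:7]=[N:2]\[N:8]=[CH:9]/[CH2:1][CH3:5]`

A methyl group, C5, sits on the methylene carbon C1, and N2 is the middle atom of a chain of three nitrogens in `[H]/[N:7]=[N:2]\[N:8]=[CH:9]/[CH2:1][CH3:5]>>[H]/[N:7]=[N+:2](\[N:8]=[CH:9]/[CH2-:1])[CH3:5]`. A carbon-nitrogen bond forms and a carbon-carbon bond breaks: this step and the other members of its class, steps that start from one molecule, taken from two public data sets and computed anew, share this pattern of bonds. The class takes in which changing bonds share an atom and leaves out all else in a structure; in size the members go up to 10 non-hydrogen atoms.

What is the reactant? It is a neutral open chain of six non-hydrogen atoms. N7 carries a hydrogen and is double-bonded to N2, and N2 is single-bonded to N8. N8 is double-bonded to C9, which bears one hydrogen. C9 is joined to C1, and C5 is the far end of the chain.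

Which bonds change as drawn? C1-C5 breaks and C5-N2 forms. Two atoms, N8 and C9, lie between C1 and N2, so the methyl group passes across that stretch of the chain.

What shape does the saddle point have? Five of the six labelled atoms form a ring there: C1, C9, N8, N2 and C5. N7 lies outside it.

What is new in the product? N2 now bears the methyl group and a formal positive charge. C1 is now a methylene end with a formal negative charge.

The geometries come from B3LYP-D3(BJ)/def2-SVP; the barriers, electronic energies in the gas phase, count from the minimum at the reactant end of the path.

65.0 kcal/mol at B3LYP-D3(BJ)/def2-SVP, 74.9 kcal/mol at ωB97M-V/def2-TZVP: this step's barrier moves by +9.9 kcal/mol between the two. Of its class 297 steps are computed alike: for them that move has a median of -1.9 kcal/mol, and eight of ten lie between -5.2 kcal/mol and +5.7 kcal/mol: this step lies over the upper end of that span. The class moves by -1.9 kcal/mol in the median, by less than its allowance; on a single step the median may help or not; for a next step of this class computed alike, add the class's median to its barrier at B3LYP-D3(BJ)/def2-SVP and allow 7.6 kcal/mol either way for the barrier at ωB97M-V/def2-TZVP: eight of ten or more of the counted steps lay inside. Left as it stands, this step's 65.0 kcal/mol at B3LYP-D3(BJ)/def2-SVP lies 9.9 kcal/mol from its barrier at ωB97M-V/def2-TZVP; with the median added the sum reads 63.1 kcal/mol and misses by 11.8 kcal/mol: outside the allowance; here the barrier at B3LYP-D3(BJ)/def2-SVP taken as it is lies nearer than the sum. This step is itself among the 297 steps counted.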